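Start from the drawing: `C[CH:1]1[C:7](=O)[CH2:4][C:6]1=O>>C[CH:1]=[C:7]=O.O=[C:6]=[CH2:4]`. Every reacting atom sits in one ring, and what hangs on that ring is this: a methyl group and a hydrogen on C1, two hydrogens on C4, and a carbonyl oxygen each on C6 and C7. This step is classed by the bonds that change in it: two carbon-carbon bonds break and two carbon-carbon single bonds become double bonds; the other members are steps that start from one molecule, taken from two public data sets and computed anew, that share this pattern. For the class it counts which bonds change and which of them share an atom, nothing else in the molecule; no member has more than 10 non-hydrogen atoms. The reactant is a cyclic diketone whose ring holds four carbons and nothing else. The carbonyl carbons C6 and C7 alternate with C1 and C4, and each of C1 and C4 stands between the two carbonyl carbons. The methyl group is what tells C1 from C4. One molecule goes in and two come out. C1-C6 and C4-C7 break, and these two bonds share no atom. Each of them joins a carbonyl carbon to a ring carbon that bears no oxygen. C1-C7 rises to a double bond, and C4-C6 rises to a double bond. At the saddle point the reacting atoms C1, C7, C4 and C6 form a ring of four atoms. Two ketenes replace the ring. In the methyl ketene `C[CH:1]=[C:7]=O`, C7 bears two double bonds, one to C1 and one to its oxygen, and C1 is the methyl-bearing end. In the parent ketene `[CH2:4]=[C:6]=O`, C6 bears two double bonds, one to C4 and one to its oxygen, and C4 is a methylene end. B3LYP-D3(BJ)/def2-SVP for energies, geometries and harmonic frequencies alike, an ideal gas at 298.15 K and 1 atm; in this class one molecule passes through the saddle point, and barriers count from the minimum at the reactant end of the path. Three terms lead from the electronic barrier to the free energy of activation: zero-point energy, thermal enthalpy, and minus the temperature times the entropy, each as a change. In electronic energy the barrier is 41.4 kcal/mol, in free energy 39.2 kcal/mol: this step's correction comes to -2.2 kcal/mol. A lone molecule gives up neither its translation nor much of its rotation on the way up, so the entropy term stays small: -0.5 kcal/mol. Counted over 63 of the class's steps, the correction has a median of -3.3 kcal/mol; the middle four fifths reach from -5.0 kcal/mol to -1.7 kcal/mol; the step told here lies inside that range. To estimate a further step of this class, take 3.3 kcal/mol off its electronic barrier and expect to be within 1.7 kcal/mol, as for at least four in five counted steps. Here: 41.4 kcal/mol less 3.3 kcal/mol leaves 38.1 kcal/mol, against 39.2 kcal/mol computed: 1.1 kcal/mol apart, inside the margin.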